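Start with the drawing, `[CH:5]#[N+:3][NH-:2].Clc1cccc([C:7]#[N:6])c1>>Clc1cccc(-[c:7]2[nH:2][n:3][cH:5][n:6]2)c1`: the molecule `[CH:5]#[N+:3][NH-:2]` is a chain of three atoms, C5, N3 and N2, with one hydrogen on each end atom, C5 and N2, and nothing on the middle atom N3. Its partner `[N:6]#[C:7]c1cccc(Cl)c1` has a benzene ring attached directly to C7 of the cyano group, with a chlorine meta to that group, and N6 is the bare end of the cyano group. The step drawn here, read from left to right, is a 1,3-dipolar cycloaddition of a nitrile imine to a cyano group. The chain is drawn with a triple bond C5-N3, a formal positive charge on N3 and a formal negative charge on N2. The cyano group is drawn with a triple bond N6-C7. Two bonds form: in C5-N6 the carbon end of the chain joins the cyano nitrogen, and in N2-C7 the nitrogen end of the chain joins the cyano carbon. The product has a new five-membered ring of three nitrogens and two carbons, and it is drawn with no formal charges. In that ring C7 now bears the chlorophenyl group, C5 a hydrogen and N2 a hydrogen, while N3 and N6 bear nothing beyond their ring neighbours. Harmonic frequencies, geometries and energies all come from B3LYP-D3(BJ)/def2-SVP; ideal gases, 1 atm each, 298.15 K; both barriers are heights above the separated molecules; throughout this class two molecules meet at the saddle point. From electronic to Gibbs free energy a barrier adds three changes: zero-point energy, thermal enthalpy, and entropy times minus the temperature. In electronic energy the barrier is 6.0 kcal/mol, in free energy 18.4 kcal/mol: this step's correction comes to +12.4 kcal/mol. +11.7 kcal/mol is the entropy term by itself: where two molecules moved and turned freely, one unit does so at the saddle point, and the rest has become vibration. With 48 of the class's steps counted the median correction is +13.2 kcal/mol; four in five range from +12.2 kcal/mol to +14.4 kcal/mol; the step told here lies inside that range. The electronic barrier of a further step, raised by 13.2 kcal/mol, estimates the barrier in free energy; the margin, 1.2 kcal/mol, was enough for at least four in five counted steps. On this step the rule predicts 19.2 kcal/mol, the calculation finds 18.4 kcal/mol, 0.8 kcal/mol away, inside the margin.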